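Let us write the step on the board: `c1(nc(C2([CH2:2]C2)c2ccccc2)n(n1)C)-c1nc(-c2cnn(c2)S(=O)(=O)N(C)C)c(N)nc1.c1c2C(=O)[N:7]([O:8])C(=O)c2ccc1>>C1[CH:2][C@]1(c1nc(-c2nc(c(nc2)N)-c2cnn(c2)S(N(C)C)(=O)=O)nn1C)c1ccccc1.C1(c2ccccc2C([N:7]1[OH:8])=O)=O`.

The forecaster thought of the oxygen-centred radical reaching for H2 on the ring carbon C2. The forecaster had the structures, the changing bonds, the method and the questions, but no number. The forecaster reasoned that the bond to be cut would be unusually strong because the small ring gives its outward bonds high s character. It expected a poorly stabilised and strongly bent radical at C2. The forecaster argued that the phenyl group and the triazole on the neighbouring ring carbon would give almost no help because the new radical orbital should overlap poorly with their pi systems. It judged H2-O8 in the product to be a moderate bond, so the step should be clearly uphill. The forecaster concluded that the barrier would have to exceed that climb. The forecaster inferred an electronic barrier by scaling from easier cases with this radical. The loss of zero-point energy in the stretching mode should lower that estimate somewhat. Contacts between the two partners should partly loosen at the transition state, and that should raise it again. With an uphill step the forecaster expected a late transition state with the hydrogen closer to oxygen than to carbon. It guessed one figure for the barrier and one length each for C2-H2 and H2-O8.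

Now we turn to the calculation. This is a hydrogen atom transfer to the phthalimide N-oxyl radical.

We begin with the drawn changes: C2-H2 breaks and H2-O8 forms. The substrate carries C2-H2 of length 1.08 Å at the path's reactant end. Beside it we write C2-H2 at 1.38 Å in the transition structure. The forecast of 1.37 Å for C2-H2 lay 0.01 Å too short.

On the oxygen side we read H2-O8 at 1.13 Å at the saddle. The guess of 1.15 Å for H2-O8 was 0.02 Å too long. The finished bond shows H2-O8 of length 0.98 Å in the path's last minimum. Also on the board goes N7-O8, with N7-O8 of length 1.25 Å at the start of the path, N7-O8 at 1.33 Å in the transition state and N7-O8 at 1.36 Å in the path's last minimum.

That leaves the energies. Gas-phase free energy (low modes treated after Grimme, 1 atm and 298 K) is meant, measured from the complex of both partners. The energies and coordinates were obtained with a neural network potential, OrbMol v2. The potential imitates ωB97M-V/def2-TZVPD. Every electronic energy carries a correction from a small network taught on related steps at the potential's target DFT level.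

For the step as a whole we write down a reaction energy that comes to 25.2 kcal/mol from start to end of the path, where the products remain together as one complex. The climb comes out as a barrier of 27.1 kcal/mol. The blind guess of 24.0 kcal/mol for the barrier turned out 3.1 kcal/mol too low. One arrangement and conformer of the partners was followed, and a lower one is not ruled out. The thermal terms come from the uncorrected potential.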